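The forecaster saw the two structures, the bonds that change, the level, the medium and what was asked; it saw no number from the calculation. The step as drawn is `O=c1o[cH:4][cH:9][cH:5][cH:1]1.C[C:8](C(F)(F)F)=[CH2:3]>>C[C@@:8]1(C(F)(F)F)[C@H:1]2C(=O)O[C@H:4]([CH:9]=[CH:5]2)[CH2:3]1`. As drawn, from left to right, this step is a Diels-Alder reaction of a 2-pyrone with an alkene. Partner A is `O=c1[cH:1][cH:5][cH:9][cH:4]o1`, which bears C1, C4, C5 and C9, and partner B is `[CH2:3]=[C:8](C)C(F)(F)F`, which bears C3 and C8.

Partner A is a six-membered ring of five carbons and one oxygen. C4 is joined to the ring oxygen, C1 is joined to the carbonyl carbon, and C9 and C5 link those two ends. In partner B, C8 bears a methyl group and a trifluoromethyl group, and C3 is the methylene end of the double bond. Two bonds must form, C1-C8 and C4-C3. C8-C3 drops to a single bond, and C5-C9 rises to a double bond. The new ring of the product runs through C1, C8, C3, C4, C9 and C5, while the ester unit of the old ring stays and bridges C1 and C4.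

The forecaster reasoned that the trifluoromethyl group would make the alkene a somewhat better acceptor, and that it would do so only by induction. The forecaster judged partner A a reluctant diene because its delocalized ring would have to be disrupted. It thought that the ring oxygen and the carbonyl group would polarize the diene unit, but it mistook C4 for the electron-rich end and C1 for the electron-poor end, when in this pyrone it is the other way round. The forecaster concluded that these weak and partly opposing biases would add to the cost to the ring and leave a barrier clearly above that of a simply activated pair. The forecaster expected the two forming bonds to be unequal. C3 should reach C4 freely as an open methylene, so C4-C3 should be the shorter bond. The two groups on C8 should retard the approach to C1, and C1-C8 should stay noticeably longer. The forecaster expected the transition state to lie roughly midway along the path, with one bond fairly advanced and the other still long.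

The path runs in one stage. How far apart are the reacting carbons at the saddle point? The optimised structure has a C1-C8 distance of 2.37 Å at the transition state. The forecast of 2.45 Å for C1-C8 proved 0.08 Å too long, which counts as a hit. The bond at the methylene end of partner B comes with a C4-C3 distance of 2.08 Å. The forecast of 2.15 Å for C4-C3 proved 0.07 Å too long, which counts as a hit. The new bonds finish at a C1-C8 distance of 1.58 Å at the product end of the path and a C4-C3 distance of 1.54 Å.

How far have the bonds come at the saddle point? By bond order is meant the Wiberg bond order in the IAO basis, by charge the IAO charge, at B3LYP-D3(BJ)/def2-SVP. The two forming bonds show a C1-C8 bond order of 0.31 at the transition state and a C4-C3 bond order of 0.45. Within the ring of partner A the same structure has a C5-C9 bond order of 1.49, a C1-C5 bond order of 1.38 and a C9-C4 bond order of 1.32. The alkene of partner B stands at a C8-C3 bond order of 1.43. C1-C8 stands at 33% of its change in bond order, and C4-C3 stands at 46% of its change in bond order. The two forming bonds have made 40% of their change in bond order on average. The blind forecast that the transition state would be central does not hold: the saddle point is early.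

What happens to the charges on the reacting ends? The ring end next to the carbonyl carbon has -0.21 e on C1 at the reactant end of the path and -0.20 e on C1 at the transition state. The methylene end of the alkene has -0.28 e on C3 at the reactant end of the path and -0.28 e on C3 at the transition state. Between the two molecules the calculation places a net charge of 0.01 e on partner A at the transition state and a net charge of -0.01 e on partner B at the transition state.

How high is the step? What follows is electronic energy at ωB97M-V/def2-TZVP on geometries from B3LYP-D3(BJ)/def2-SVP in the gas phase, with each barrier counted from the complex of the two partners, wherever nothing else is named. The step as a whole comes with a -25.0 kcal/mol reaction energy in electronic energy between the minima at the two ends of the path at ωB97M-V/def2-TZVP//B3LYP-D3(BJ)/def2-SVP in the gas phase. Keeping the structures of the saddle point and of the minima on both sides as B3LYP-D3(BJ)/def2-SVP gave them, the barrier in electronic energy above the complex of the two partners in the gas phase is 23.5 kcal/mol at B3LYP-D3(BJ)/def2-SVP, 27.8 kcal/mol at B3LYP/6-31G(d), 23.9 kcal/mol at M06-2X/6-311+G(d,p), 25.4 kcal/mol at M06-2X/def2-TZVP and 26.2 kcal/mol at ωB97M-V/def2-TZVP. The blind forecast of 28.0 kcal/mol for the barrier in electronic energy above the complex of the two partners at ωB97M-V/def2-TZVP//B3LYP-D3(BJ)/def2-SVP in the gas phase proved 1.8 kcal/mol too high, which counts as a hit.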